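The bonds to make and break go by the atom labels of the drawn reaction, `C[S@@:2]([CH2:6][CH3:7])=[N:5]S(=O)(=O)c1ccco1>>[CH2:7]=[CH2:6].C[S:2][NH:5]S(=O)(=O)c1ccco1`: H7-N5 is the one to make, H7-C7 and C6-S2 the two to break. As drawn, from left to right, this step is a syn elimination of a sulfilimine over five centres, the nitrogen taking the beta hydrogen, giving an alkene and a sulfenamide. The one starting molecule, `[CH3:7][CH2:6][S@:2](C)=[N:5]S(=O)(=O)c1ccco1`, has its reacting centre at sulfur S2. As drawn, S2 carries a methyl group, an ethyl group and a double bond to N5, and the drawing gives S2 a fixed handedness. The ethyl group is attached through its methylene carbon C6, and its methyl end is C7, which bears H7 and two further hydrogens. N5 carries a sulfonyl group, whose sulfur is joined to a furan ring at the carbon next to the ring oxygen. In the step, H7 passes from C7 to N5, and C6 parts from S2. C7-C6 rises to a double bond in the ethene `[CH2:7]=[CH2:6]`, where C6 and C7 each bear two hydrogens. The other product, `C[S:2][NH:5]S(=O)(=O)c1ccco1`, is new at both reacting heteroatoms: S2 now bears the methyl group and a single bond to N5, and N5 bears the former H7 and the sulfonyl group. The class here is one where one molecule passes through the saddle point; the barriers stand above the reactant at its lowest located minimum, and B3LYP-D3(BJ)/def2-SVP supplied energies, geometries and harmonic frequencies, for an ideal gas at 298.15 K and 1 atm. A free energy of activation holds more than the electronic barrier: the changes in zero-point energy and thermal enthalpy, and the entropy change times minus the temperature. In free energy the barrier of this step reads 19.7 kcal/mol, in electronic energy 23.0 kcal/mol: they differ by the correction, -3.3 kcal/mol. Four in five corrections among 95 counted steps of this class fall between -4.2 kcal/mol and -3.1 kcal/mol; the median is -3.6 kcal/mol; the step told here lies inside that range. For a further step of the class: its electronic barrier less 3.6 kcal/mol, margin 0.6 kcal/mol: enough in at least four of five counted steps. 23.0 kcal/mol less 3.6 kcal/mol leaves 19.4 kcal/mol; computed: 19.7 kcal/mol; the gap, 0.3 kcal/mol, lies inside the margin. With the geometries unchanged, a better level, ωB97M-V/def2-TZVP, gives this step an electronic barrier of 34.5 kcal/mol.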